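In the structures as drawn, `C([C@H](C)n1o[c:1](=[O:4])[nH:7]c1=O)#Cc1cccc(c1)OCc1c(C)oc(n1)-c1ccc(C(F)(F)F)cc1.C[OH:8]>>o1[c:1]([n:7]c(=O)n1[C@H](C#Cc1cc(OCc2nc(oc2C)-c2ccc(cc2)C(F)(F)F)ccc1)C)[OH:4].C[OH:8]`, the substrate carries a five-membered ring with two nitrogens, a ring oxygen and two carbonyl carbons. N7 bears H7 and is bonded to C1 and to the second carbonyl carbon. C1 carries the carbonyl oxygen O4 and is bonded to the ring oxygen as well. The methanol offers O8, which bears H8 and a methyl group. Neither the alkyne nor the oxazole holds a reacting atom. Between reactants and products, O4-H8 and H7-O8 form, while N7-H7 and H8-O8 break. In the product O4 carries the former H8, O8 carries the former H7, and N7 carries no hydrogen.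

The drawing shows a proton shift from a nitrogen to the oxygen of the carbonyl group beside it, with methanol carrying the proton.

The forecaster saw the drawings, the bonds that change, the method and what was asked, but no number. The forecaster expected both protons to move in one concerted event. It reasoned that the electron-poor ring should make the hydrogen on N7 unusually acidic, and that the same pull should make O4 a weak base. The forecaster reasoned that loss of the carbonyl at C1 should place the product uphill, and that the barrier should exceed that energy by the cost of the relay. It thought that the acidic hydrogen should lower the barrier slightly. The forecaster argued that an uphill step should favour a late transition state with H8 advanced toward O4. It reasoned that the weak base at O4 and the acidic hydrogen on N7 should instead keep H8 nearer O8. The forecaster judged that these effects would nearly cancel, with H8 close to the centre between O4 and O8 and the bond to O8 slightly the longer.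

Now the geometry. The two bonds that break appear as N7-H7 at 1.02 Å at the reactant end of the path and H8-O8 at 0.97 Å at the reactant end. The two bonds that form appear as O4-H8 at 1.01 Å at the product end of the path and H7-O8 at 0.97 Å at the product end of the path. Between these two sets of structures, the calculation shows an O4-H8 length of 1.39 Å and H7-O8 at 1.06 Å and N7-H7 at 1.54 Å and H8-O8 at 1.10 Å in the transition structure. The forecast of 1.20 Å for O4-H8 came out 0.19 Å too short. The guess of 1.22 Å for H8-O8 proved 0.12 Å too long.

Bond orders give a second description of the same structure. Wiberg bond orders were computed with GFN2-xTB. The bonds to H7 appear as N7-H7 with a bond order of 0.17 at the saddle point and H7-O8 with a bond order of 0.67. The bonds to H8 appear as H8-O8 with a bond order of 0.58 and O4-H8 with a bond order of 0.24. Around C1, the computed structure has C1-N7 with a bond order of 1.33 and C1-O4 with a bond order of 1.43.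

How high is the step? The origin of energies and structures is OrbMol v2, a neural network potential. The potential was built to copy ωB97M-V/def2-TZVPD. A small network taught on like steps at the potential's target DFT level adjusted the electronic energies and left the geometries unchanged. The measure is gas-phase electronic energy, from the complex of the two partners. The step has a 17.9 kcal/mol barrier. The blind guess of 19.0 kcal/mol for the barrier was 1.1 kcal/mol too high. On the product side, the step has an energy change of 11.9 kcal/mol from start to end of the path, with the products still together as one complex. The start is one located arrangement of the partners, in one conformer, which need not be the lowest. The electronic energies hold no zero-point energy, while a hydrogen moves in this step.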